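Student: If a paper quotes a barrier for this cycloaddition, how far does that figure depend on the level named beside it?

Tutor: Let us begin with the two molecules as drawn. The diene `C/[CH:1]=[CH:5]/[CH:7]=[CH2:8]` is a chain of four reacting carbons, C1, C5, C7 and C8. C1 carries a methyl group, while C8 is a plain methylene end. The partner `O=C[C:2](Br)=[CH2:6]` has one carbon-carbon double bond, C2-C6. C2 bears both a bromine atom and the aldehyde group, and C6 is again a methylene end. In the product `C[C@H:1]1[CH:5]=[CH:7][CH2:8][C@@:2](Br)(C=O)[CH2:6]1` the two molecules are joined in a cyclohexene ring.

Now read the bonds. Two bonds form: C8-C2 is a new bond, and C1-C6 is a new bond. Within the diene, C8-C7 drops to a single bond and C5-C1 drops to a single bond, while C7-C5 rises to a double bond. In the other partner, C2-C6 drops to a single bond. The methyl-bearing C1 thus ends up next to C6, and the carbon with bromine and aldehyde ends up next to C8. At the saddle point the reacting atoms form a ring of six atoms, the diene is s-cis, and the approach is endo.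

Your question needs energies, and energies need a convention. For everything below, the level is B3LYP-D3(BJ)/def2-SVP in the gas phase and the energies are given in electronic energy, unless something else is named; a barrier is counted from the separated molecules. The saddle point and the minima on both sides were optimised there, and every other level named below is a single point on those structures.

How high is the barrier at each level? What does each of the other levels make of the reaction energy? And how far does each barrier stand from that of the geometry's own level?

The barriers come first: with the saddle point and the minima on both sides kept as optimised at B3LYP-D3(BJ)/def2-SVP, the barrier in electronic energy above the separated molecules in the gas phase comes to 8.9 kcal/mol at B3LYP-D3(BJ)/def2-SVP, 19.2 kcal/mol at B3LYP/6-31G(d), 12.7 kcal/mol at B3LYP-D3(BJ)/def2-TZVP, 9.9 kcal/mol at PBE0-D3(BJ)/def2-TZVP and 16.6 kcal/mol at ωB97X-D/def2-TZVP.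

Next, the reaction energies. The geometry's own level yields a reaction energy in electronic energy between the separate, relaxed molecules of the two sides at B3LYP-D3(BJ)/def2-SVP in the gas phase that comes to -46.2 kcal/mol. Keeping to the order of the names, the computed values continue with a reaction energy in electronic energy between the separate, relaxed molecules of the two sides at B3LYP/6-31G(d)//B3LYP-D3(BJ)/def2-SVP in the gas phase that comes to -36.0 kcal/mol. Then comes a reaction energy in electronic energy between the separate, relaxed molecules of the two sides at B3LYP-D3(BJ)/def2-TZVP//B3LYP-D3(BJ)/def2-SVP in the gas phase that comes to -38.7 kcal/mol. The fourth level returns a reaction energy in electronic energy between the separate, relaxed molecules of the two sides at PBE0-D3(BJ)/def2-TZVP//B3LYP-D3(BJ)/def2-SVP in the gas phase that comes to -49.5 kcal/mol. The fifth has a reaction energy in electronic energy between the separate, relaxed molecules of the two sides at ωB97X-D/def2-TZVP//B3LYP-D3(BJ)/def2-SVP in the gas phase that comes to -45.6 kcal/mol.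

Now to your actual question, the shifts of the barrier against the geometry's own level, in the same order. To begin, going from B3LYP-D3(BJ)/def2-SVP to B3LYP/6-31G(d)//B3LYP-D3(BJ)/def2-SVP, in electronic energy in the gas phase, raises the barrier, counted from the separated molecules, by 10.3 kcal/mol. Next, going from B3LYP-D3(BJ)/def2-SVP to B3LYP-D3(BJ)/def2-TZVP//B3LYP-D3(BJ)/def2-SVP, in electronic energy in the gas phase, raises the barrier, counted from the separated molecules, by 3.8 kcal/mol. Finally, going from B3LYP-D3(BJ)/def2-SVP to ωB97X-D/def2-TZVP//B3LYP-D3(BJ)/def2-SVP, in electronic energy in the gas phase, raises the barrier, counted from the separated molecules, by 7.7 kcal/mol.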